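Ring of six reacting atoms, to be read off this drawing: `C[C:1]1=[CH:3][CH:5]=[CH:2]C1.COC(=O)[CH:9]=[CH2:4]>>COC(=O)[C@@H:9]1[C@@H:2]2C[C@@:1](C)([CH:3]=[CH:5]2)[CH2:4]1`. The step drawn here, read from left to right, is a Diels-Alder reaction.

Left side first, two molecules. The diene `C[C:1]1=[CH:3][CH:5]=[CH:2]C1` is methylcyclopentadiene: a five-membered carbon ring with double bonds C1-C3 and C5-C2, linked by C3-C5, and one methylene carbon as its fifth ring atom. The other molecule, `[CH2:4]=[CH:9]C(=O)OC`, is methyl acrylate, and its double bond is C4-C9. Right side, one molecule: `COC(=O)[C@H]1C[C@]2(C)C=C[C@H]1C2`, a bicyclic ester with seven ring carbons, the old ring methylene now being the one-carbon bridge.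

Bond bookkeeping, worth keeping straight. Two bonds are new on the product side, C1-C4 and C2-C9. C1-C3, C5-C2 and C4-C9 each drop to a single bond, while C3-C5 rises to a double bond.

Now what sits where. C1 carries the methyl group and ends as a quaternary bridgehead; C2 carries one hydrogen and ends as the other bridgehead. C9 carries the methoxycarbonyl group, and C4 is the methylene end of the alkene. Note the pairing: the methyl-bearing carbon bonds to the methylene end, the ester-bearing carbon to C2. The product is drawn with stereocentres at C1, C2 and C9. The transition state for this step is exo, with the carbonyl group on C9 s-cis.

Both reaction energies are taken between the separate, relaxed molecules of the two sides, the reactant side's energy being taken off the product side's; throughout this class two molecules become one; geometries, harmonic frequencies and energies are all computed at B3LYP-D3(BJ)/def2-SVP in the gas phase. This step's reaction energy is -27.6 kcal/mol in electronic energy and -22.5 kcal/mol with zero-point energy: a correction of +5.1 kcal/mol. Every vibration keeps some energy even at absolute zero, its zero-point energy; two molecules end as one, so free motion has turned into further vibrations, and the product side holds more zero-point energy. Over 22,029 computed steps of every class in which two molecules become one (up to 28 non-hydrogen atoms), around a median of +4.5 kcal/mol, four in five of the corrections lie from +3.4 kcal/mol to +5.6 kcal/mol; for a similar step of a class not counted here: add 4.5 kcal/mol to its electronic reaction energy; margin 1.1 kcal/mol. That count is mostly of cycloadditions, though, and a whole class of any kind can lie outside its margin. In this class by itself 4,083 steps are counted: a median correction of +5.1 kcal/mol, with four in five from +3.6 kcal/mol to +5.6 kcal/mol; this step lies inside that range. The class's rule gives a further step's reaction energy with zero-point energy as its electronic reaction energy plus 5.1 kcal/mol, give or take 1.5 kcal/mol (how far that range reaches from its median); a margin here is on the correction alone, not on the reaction energy's own accuracy. For this step the count of molecules alone leads to -23.1 kcal/mol, the calculation to -22.5 kcal/mol: a gap of 0.6 kcal/mol, inside the count's margin of 1.1 kcal/mol. The class's rule on this step: -27.6 kcal/mol plus 5.1 kcal/mol gives -22.5 kcal/mol, which is the computed value to the tenth; the nearer estimate is the class's.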